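Look at this drawing the way the forecaster did, with nothing else in hand: `CO[c:5]1[cH:8][cH:1]o[cH:6]1.CC/[CH:2]=[N:4]/C>>CC[C@@H:2]1[C@@H:6]2O[C@@H:1]([CH:8]=[C:5]2OC)[N:4]1C`. What strikes you? The forecaster reasoned that the five-membered ring would have to give up its stabilisation in order to react. The step drawn here, read from left to right, is a hetero-Diels-Alder reaction of a diene with a heterodienophile. Partner A is `CO[c:5]1[cH:8][cH:1]o[cH:6]1`, which bears C1, C5, C6 and C8, and partner B is `CC/[CH:2]=[N:4]/C`, which bears C2 and N4.

Read the drawing with me before going on. C1 and C6 are the two ring carbons next to the oxygen, and those are the ends of the diene. C5 carries the methoxy group and sits beside C6. C2 carries the ethyl group, N4 carries the methyl group, and the two share a double bond. Two bonds form, C6-C2 and C1-N4. C2-N4 drops to a single bond and C5-C8 rises to a double bond. The ring oxygen ends up as a bridge between C6 and C1, and a new six-membered ring runs through C6, C5, C8, C1, N4 and C2.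

How high did the forecaster go? It reasoned that partner B would bring no activating group on its carbon or its nitrogen. The forecaster argued that this lack of activation and the price paid by the ring should both weigh on the barrier.

And the two new bonds? The forecaster reasoned that the methoxy group should make C6 the most nucleophilic carbon of the diene. It expected C2 to act as the electrophilic end of partner B, and it expected N4 to be the electron-rich end. The forecaster concluded that C6-C2 should be the tighter contact at the transition state, and that C1-N4 should be the longer and weaker one.

Where on the path should the saddle point sit? The forecaster reasoned that the price paid by the ring should keep the transition state from being early. It expected the one long bond to pull the other way. The forecaster concluded that the transition state should be central.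

Now open the calculation. The path runs in one stage. Distances are the easiest thing to picture, and they come next. Look at where the new bonds finish: the optimised product has a C6-C2 distance of 1.57 Å at the product end of the path and a C1-N4 distance of 1.49 Å. And at the saddle point? The calculation finds a C6-C2 distance of 1.98 Å at the transition state. The forecast of 2.12 Å for C6-C2 is 0.14 Å longer than the calculated value and counts as a hit. The nitrogen contact shows a C1-N4 distance of 2.12 Å. The forecast of 2.50 Å for C1-N4 is 0.38 Å longer than the calculated value.

Turn from distances to bonding. The charges are IAO charges and the bond orders are of Wiberg's kind, in the IAO basis, at B3LYP-D3(BJ)/def2-SVP. The saddle point has a bond order of 0.51 for C6-C2 at the transition state and a bond order of 0.38 for C1-N4. Keep the ring in view as well: it shows a bond order of 1.46 for C5-C8, a bond order of 1.20 for C6-C5 and a bond order of 1.29 for C8-C1. The old double bond of partner B stands at a bond order of 1.40 for C2-N4. How far have the new bonds come? C6-C2 has made 54% of its change in bond order, and C1-N4 has made 40% of its change in bond order. On average the two forming bonds stand at 47% of their change in bond order, with a synchronicity of 0.85 at the transition state. Where on the path does that put the saddle point? The blind forecast that the transition state would be central holds: the saddle point is central.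

Before you read a single energy, fix the terms: from here on, the level is PBE0-D3(BJ)/def2-SVP//B3LYP-D3(BJ)/def2-SVP in the gas phase, the energies are given in enthalpy and a barrier is counted from the separated molecules, unless something else is named. Take the orbitals of the two partners next. The gap from the HOMO of partner A to the LUMO of partner B at B3LYP-D3(BJ)/def2-SVP, 5.8 eV, is smaller than the gap from the HOMO of partner B to the LUMO of partner A at B3LYP-D3(BJ)/def2-SVP, 7.0 eV. Which way does the charge go? Partner A has given up 0.17 e of charge at the transition state, and partner B has taken up 0.17 e of charge at the transition state.

What does it cost to bring the partners into their shapes at the saddle point? The electronic distortion energy of partner A at B3LYP-D3(BJ)/def2-SVP in the gas phase, 24.8 kcal/mol, is larger than that of partner B, 18.6 kcal/mol. The 24.8 kcal/mol of electronic energy to distort partner A, the 18.6 kcal/mol of electronic energy to distort partner B and the electronic interaction energy of -20.6 kcal/mol between them add up to the barrier of 22.8 kcal/mol in electronic energy above the separated molecules at B3LYP-D3(BJ)/def2-SVP in the gas phase. And the step from end to end? Here the calculation has a -10.1 kcal/mol reaction energy between the separate, relaxed molecules of the two sides, in enthalpy at PBE0-D3(BJ)/def2-SVP//B3LYP-D3(BJ)/def2-SVP in the gas phase. Does a surrounding medium matter for the climb? The barrier, counted from the separated molecules, moves by 0.3 kcal/mol on the way from the gas phase into the SMD (solvation model based on density) continuum model of acetonitrile, at B3LYP-D3(BJ)/def2-SVP, in electronic energy: the two values count as about the same.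

How high is the climb in enthalpy, then? On the geometries optimised at B3LYP-D3(BJ)/def2-SVP, the saddle point's and those of the minima on both sides, the barrier in enthalpy above the separated molecules in the gas phase comes to 23.6 kcal/mol at B3LYP-D3(BJ)/def2-SVP, 31.9 kcal/mol at B3LYP/6-31G(d), 24.8 kcal/mol at M06-2X/6-311+G(d,p), 26.2 kcal/mol at ωB97M-V/def2-TZVP and 20.1 kcal/mol at PBE0-D3(BJ)/def2-SVP. The blind forecast of 26.0 kcal/mol for the barrier in enthalpy above the separated molecules at PBE0-D3(BJ)/def2-SVP//B3LYP-D3(BJ)/def2-SVP in the gas phase lies 5.9 kcal/mol over the calculated value.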